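What does it take for this substrate to react with the anisyl azide: what is the barrier, and how long are the new bonds at the saddle point?

Let us begin with what is drawn: `CC[C@@H](C)CNC(=O)/C=C/CCCCC#C[C:8]#[CH:7].COc1ccc([N:1]=[N+:5]=[N-:3])cc1>>CC[C@@H](C)CNC(=O)/C=C/CCCCC#C[c:8]1[cH:7][n:1](-c2ccc(OC)cc2)[n:5][n:3]1`. In kind, the step is a cycloaddition of an azide to a terminal alkyne that gives the 1,4-triazole. On the left, the terminal carbon C7 carries the hydrogen of the alkyne. C8 is its triple-bond neighbour, and C8 is also joined to the second triple bond of the chain. The far end of the substrate carries an amide group. In the anisyl azide, N1 is the nitrogen bonded to the methoxyphenyl ring, N5 is the central nitrogen and N3 is the end nitrogen. On the right, C7-N1 and C8-N3 are new bonds. The product contains a five-membered triazole ring, and the second triple bond stands on that ring.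

Now reason from those structures. The forecaster was shown the structures, the bonds that change, the method and what was asked, but no number. The forecaster reasoned that the step should be slow by nature because the linear azide would have to bend and the alkyne would have to distort before much bonding was repaid. It reasoned that the conjugated alkynyl group would narrow the frontier orbital gap of the alkyne and reduce its distortion cost, so the barrier should fall slightly. The forecaster thought the methoxyphenyl group would raise the donor orbital of the azide and give further help. It argued that the loss of favourable contacts between the partners would push the other way.

The forecaster expected C7-N1 to be the shorter contact at the saddle point because the terminal carbon could approach N1 closely. It reasoned that N1 would have a large orbital coefficient in the donor orbital of the azide. It reasoned that the alkynyl group at C8 would stabilise developing charge and radical character there, and it expected C8-N3 to be the longer contact.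

Now to the calculation. The coordinates and energies rest on a neural network potential, OrbMol v2. The potential approximates ωB97M-V/def2-TZVPD. A small network trained on similar steps at the potential's target DFT level corrected geometries and energies alike. For everything below, the scale is gas-phase electronic energy, from the two partners' complex.

How high is the climb? The calculation shows an activation barrier of 25.8 kcal/mol. The blind forecast of 21.0 kcal/mol for the barrier lay 4.8 kcal/mol too low. The step as a whole carries an energy change of -64.5 kcal/mol, between the path's two minima. The start is one located arrangement of the partners, in one conformer, which need not be the lowest.

Now the bonds themselves, where one convention applies: the charges and the Wiberg bond orders are from GFN2-xTB. At the saddle point the alkyne shows a bond order of 2.44 for C7-C8 in the transition structure. The azide there shows a bond order of 1.42 for N1-N5 and a bond order of 2.11 for N5-N3.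

For the new bonds, take the product as the reference: its ring has C7-N1 of length 1.35 Å at the product end and C8-N3 at 1.37 Å at the product end of the path. At the saddle point the computed structure has a bond order of 0.30 for C7-N1 at the saddle point and C7-N1 at 2.04 Å at the saddle point. The guess of 2.08 Å for C7-N1 ended up 0.04 Å too long. For the pair C8 and N3, the same structure has a bond order of 0.24 for C8-N3 and C8-N3 at 2.23 Å at the saddle. The guess of 2.27 Å for C8-N3 ended up 0.04 Å too long.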